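What could the forecaster see, and what not? It had the two drawn structures, the list of bonds that change, and the question. It had no number from any calculation.

What do the structures say? The reactant is `C/[CH:5]=[CH:4]/[C:9](=O)[CH2:7]C` and the product is `C[C@@H:5]([CH:4]=[C:9]=O)[CH2:7]C`. In the reactant the methylene carbon C7 of the ethyl group is bonded to the carbonyl carbon C9. In the product it is bonded to C5, the alkene carbon that bears the methyl group. So C7-C5 forms and C7-C9 breaks. C4-C5 drops to a single bond, and C9-C4 rises to a double bond, which leaves C9 doubly bonded on both sides. The reacting atoms C7, C9, C4 and C5 make a ring of four at the saddle point.

How did the forecaster reason toward a barrier? The forecaster pictured an alkyl carbon shifting between the two ends of a three-carbon unit. It reasoned that such a shift has no orbital-allowed geometry of low energy when the migrating carbon keeps its configuration. The forecaster concluded that the transition state would be stretched and almost biradical, with two weak partial bonds to C7. The alkyl groups were expected to give slight help to the radical character. The carbonyl oxygen was expected to help by taking up some unpaired density. The forecaster expected the barrier to be high all the same.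

How did it reason toward the geometry? The forecaster judged the product to be the costlier side, since the enone conjugation would be given up. It reasoned that an uphill step of this radical-like kind should have its transition state shifted toward the product. The forming bond was expected to be fairly developed, and the breaking bond was expected to be stretched beyond it.

Whose numbers come next?

The RGD1 data set gives the saddle point and the energies: electronic energies at B3LYP-D3/TZVP in the gas phase, each side as the set optimised it. Ours, on the set's geometries, are the bond orders (Wiberg, IAO basis) and the IAO charges, at B3LYP-D3(BJ)/def2-SVP. The set assigned the saddle point to this reaction with a trained classifier, and it reports no path followed from it at a DFT level.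

What does the saddle point look like? The calculation gives C7-C5 at 2.32 Å and C7-C9 at 2.16 Å at the transition state. The bond orders there come out as a C7-C5 bond order of 0.38 and a C7-C9 bond order of 0.39. In the three-carbon unit the calculation gives a C9-C4 bond order of 1.45 and a C4-C5 bond order of 1.30. On the share of change: the two forming and breaking bonds have made 49% of their change in bond order on average.

How high is the climb? The calculation gives an 84.9 kcal/mol barrier above the reactant. Between the two sides it gives a reaction energy of 7.6 kcal/mol. For the way back it gives a reverse barrier of 77.2 kcal/mol above the product.

What became of each item? On the barrier: the blind forecast of 62.0 kcal/mol for the barrier was 22.9 kcal/mol too low. On the forming bond: the blind forecast of 2.05 Å for C7-C5 at the transition state was 0.27 Å too short. On the breaking bond: the forecast of 2.20 Å for C7-C9 was 0.04 Å too long, which counts as a hit. On the position of the saddle point: the blind forecast that the transition state would be late does not hold: the saddle point is central.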